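Reading `C/[N+:1]([O-:5])=[CH:2]/C#N.CN(C)[C:7]#[N:9]>>CN(C)[C:7]1=[N:9][C@@H:2](C#N)[N:1](C)[O:5]1`, the bonds to make are C2-N9 and O5-C7, while C2-N1 and N9-C7 lose order. As drawn, from left to right, this step is a 1,3-dipolar cycloaddition of a nitrone to a nitrile.

In the nitrone, `C/[N+:1]([O-:5])=[CH:2]/C#N`, N1 carries the formal plus charge and a methyl group, O5 carries the formal minus charge, and C2 is joined to N1 by a double bond. C2 also bears one hydrogen and a cyano group, whose own carbon-nitrogen triple bond takes no part in the change. The nitrile, `CN(C)[C:7]#[N:9]`, is dimethylcyanamide: C7 bears a dimethylamino group through that group's nitrogen and is tied to N9 by a triple bond, and N9 carries nothing else.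

Pairing the ends, C2 of the nitrone meets N9 of the nitrile, and O5 meets C7. At the saddle point the reacting atoms N1, C2, N9, C7 and O5 form a ring of five atoms. Nothing is broken outright as drawn. C2-N1 drops to a single bond, and N9-C7 goes from triple to double. N1 and O5 stay joined, with a single line between them on both sides of the arrow. The methyl group, the cyano group and the dimethylamino group stay on the atoms that carry them.

The product, `CN(C)[C:7]1=[N:9][C@@H:2](C#N)[N:1](C)[O:5]1`, has a new five-membered ring and carries no formal charges. C2 is now a stereocentre, drawn with a defined configuration, and bears hydrogen, the cyano group, N1 and N9. C7 now bears O5 beside its dimethylamino group.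

The geometries come from B3LYP-D3(BJ)/def2-SVP; the barriers, electronic energies in the gas phase, count from the separated molecules. From B3LYP-D3(BJ)/def2-SVP to B3LYP-D3(BJ)/def2-TZVP this step's barrier goes from 10.1 kcal/mol to 15.0 kcal/mol: by +4.9 kcal/mol. Of its class 49 steps are computed alike: for them that move has a median of +4.9 kcal/mol, and eight of ten lie between +4.1 kcal/mol and +5.5 kcal/mol: this step lies inside that span. For a next step of this class computed alike: add the class's median to the barrier at B3LYP-D3(BJ)/def2-SVP and allow for 0.8 kcal/mol: in eight of ten or more of these steps the sum lay that near the barrier at B3LYP-D3(BJ)/def2-TZVP. On this step itself 10.1 kcal/mol with the median added gives 15.0 kcal/mol, 0.0 kcal/mol from the 15.0 kcal/mol at B3LYP-D3(BJ)/def2-TZVP: within that allowance; without the median added the miss is 4.9 kcal/mol; this step is one of the 49 steps counted.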